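`FC(F)(F)[C:7]#[CH:2].C1CO[BH:5]O1>>FC(F)(F)/[CH:7]=[CH:2]/[B:5]1OCCO1`

`Cl[C:7]#[CH:2].C1CO[BH:5]O1>>Cl/[CH:7]=[CH:2]/[B:5]1OCCO1`

The two reactions shown share their class: either one, taken from left to right as drawn, is a hydroboration of an alkyne by a free monomeric borane, boron and hydrogen adding to one side over four centres.

Both left-hand sides hold the same borane, a five-membered ring of one boron, two oxygens and two carbons, with one hydrogen on the boron. Beside it stands a terminal alkyne: in the trifluoromethyl member the alkyne carries a trifluoromethyl group, and in the chloro member it carries a chloro group. Each right-hand side is a single molecule, an alkene with the boron ring on one carbon and the group on the other, the two drawn on opposite sides of the double bond.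

The bond changes read alike in both members. The right-hand side has a new bond C2-B5, which joins the terminal carbon to boron, and a new bond C7-H5, which puts the hydrogen from boron on the carbon with the group. The B5-H5 bond is gone. C2-C7 is drawn triple on the left-hand side and double on the right-hand side.

The one thing changed from member to member is the group on C7. On both sides of each reaction it sits directly on C7, an atom whose bonds change, and right next to C2.

What is compared throughout is the electronic reaction energy in the gas phase; right-hand side less left-hand side, taken between the separate, relaxed molecules of the two sides: that is either member's reaction energy; which member has the lower, that is the more negative, reaction energy is said only for differences above 1.0 kcal/mol; reactants and products keep the structures optimised at B3LYP-D3(BJ)/def2-SVP, at whichever level their energy is computed.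

At B3LYP/def2-SVP the trifluoromethyl member shows a reaction energy of -57.2 kcal/mol, the chloro member one of -59.0 kcal/mol; the difference comes to 1.8 kcal/mol, and the lower value belongs to the chloro member.

The trifluoromethyl member has a reaction energy of -60.8 kcal/mol at B3LYP-D3(BJ)/def2-SVP, the chloro member one of -62.5 kcal/mol; the chloro member's reaction energy is the lower of the two, by 1.7 kcal/mol.

The chloro member's reaction energy less the trifluoromethyl member's equals the energy of an exchange on paper, in which the chloro member's reaction runs forwards and the trifluoromethyl member's backwards.

As the level changes, the trifluoromethyl member's reaction energy shifts by -3.6 kcal/mol, the chloro member's by -3.5 kcal/mol; the difference between the two changes by 0.1 kcal/mol, from -1.8 kcal/mol to -1.7 kcal/mol.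

Within the class (75 counted pairs from 50 reactions), this change of level shifts a reaction energy by 5.4 kcal/mol and the difference within a pair by 0.4 kcal/mol, median sizes; in eight pairs out of ten the difference changes by at most 1.4 kcal/mol; ranking is possible at B3LYP/def2-SVP for 52 pairs: at B3LYP-D3(BJ)/def2-SVP the ranking comes out the same in 43, opposite in 2, too close to call in 7; this pair is part of that count.

Given a further pair from this class, estimate the difference at B3LYP-D3(BJ)/def2-SVP by the one at B3LYP/def2-SVP; eight times out of ten the two lie within 1.4 kcal/mol; the lower member stays the lower in 43 of 52 pairs that can be ranked; single reaction energies are shifted at least twice as much, 5.4 kcal/mol against 0.4 kcal/mol in the median; whether either level is right in itself, these counts do not say.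

For this pair the rule is off by 0.1 kcal/mol, a miss within the 1.4 kcal/mol that covers eight pairs in ten; and the chloro member keeps the lower reaction energy from B3LYP/def2-SVP to B3LYP-D3(BJ)/def2-SVP.

How often such an estimate holds was counted on some computed cases of the class; for further cases it may hold less often.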